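Two three-membered carbon rings are joined by a single bond, and the ring carbon at that junction bears the sulfur group. The left side is `[SiH2-][SH+]C1(C2CC2)CC1` and the right side is `[SiH3]SC1(C2CC2)CC1`; with labels, the step reads `C1CC1C1([S@@H+:5][SiH2-:9])CC1>>C1CC1C1([S:5][SiH3:9])CC1`. As drawn, from left to right, this step is a shift of a hydrogen from sulfur to silicon in the Lewis adduct of a silylene with a single thiol molecule, the second half of the insertion into the S-H bond, computed in the gas phase. The molecule on the left is neutral overall but carries two formal charges, a plus on S5 and a minus on Si9. S5 holds the hydrogen H5, and Si9 holds two hydrogens of its own. H5 sits on S5 and S5 sits on Si9, so the new partner of H5 stands one bond away from the old one. The molecule on the right is a silyl thioether with no formal charges. On the product side, Si9-H5 is the new bond and S5-H5 is gone: one bond forms and one breaks. Si9 carries three hydrogens as drawn on the right, and S5 carries none.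

In this class one molecule becomes another; the geometries, the harmonic frequencies and the energies all come from one level, B3LYP-D3(BJ)/def2-SVP in the gas phase; both reaction energies are taken between the reactant and the product, each at its lowest located minimum, the reactant side's energy being taken off the product side's; free energies are for ideal gases at 298.15 K, each species at 1 atm; the entropy term of a correction is minus that temperature times the change of entropy, so a loss of entropy gives it a plus sign. In electronic energy the reaction energy is -43.8 kcal/mol, in free energy -42.0 kcal/mol: this step's correction comes to +1.8 kcal/mol. The entropy term alone comes to +1.2 kcal/mol: as many molecules leave as entered, and what changes is mostly vibration; the remaining +0.6 kcal/mol of the correction comes from zero-point energy and thermal enthalpy. Over 17,607 computed steps of every class in which one molecule becomes another (up to 26 non-hydrogen atoms), the corrections centre on a median of +0.1 kcal/mol, with four in five between -1.6 kcal/mol and +3.1 kcal/mol; a step of an unknown class can go by the rule by the count of molecules: its electronic reaction energy alone, with a margin of 3.0 kcal/mol. Counting this class alone, 141 steps give a median correction of +1.3 kcal/mol, four in five between +0.5 kcal/mol and +2.2 kcal/mol; this step lies inside that range. The class's own rule puts the reaction energy in free energy of a further step of the class at its electronic reaction energy plus 1.3 kcal/mol, margin 0.9 kcal/mol, that range's farthest reach from its median, which covers at least four in five of the counted steps; it is the correction's spread that the margin measures: how accurate the reaction energy is at this level is another matter; this class's margin exceeds half of its median correction (0.9 kcal/mol against 1.3 kcal/mol): four in five counted steps are corrected the same way, by anything from +0.5 kcal/mol to +2.2 kcal/mol, so the class's rule gives the sign rather than the amount. On this step the rule by the count of molecules adds nothing: -43.8 kcal/mol against -42.0 kcal/mol computed, 1.8 kcal/mol apart, inside the count's margin of 3.0 kcal/mol. The class's rule yields -43.8 kcal/mol plus 1.3 kcal/mol, that is -42.5 kcal/mol, and leaves 0.5 kcal/mol to the computed -42.0 kcal/mol: inside the class's margin of 0.9 kcal/mol; on this step the class's rule is the closer of the two.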